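`c1ccc([N+:4](=[CH2:1])[O-:9])cc1.C[C:7]#[C:3]c1ccoc1>>C[C:7]1=[C:3](c2ccoc2)[CH2:1][N:4](c2ccccc2)[O:9]1`

`c1ccc([N+:4](=[CH2:1])[O-:9])cc1.C[C:7]#[C:3]c1ccco1>>C[C:7]1=[C:3](c2ccco2)[CH2:1][N:4](c2ccccc2)[O:9]1`

The pair shown is made of two reactions of a single class: each time, from left to right as drawn, a 1,3-dipolar cycloaddition of a nitrone to an alkyne.

The 3-furyl member and the 2-furyl member share one nitrone on the left-hand side, `[CH2:1]=[N+:4]([O-:9])c1ccccc1`. Its methylene end, C1, is double-bonded to N4, and N4 also carries a phenyl group and O9. The partner on that side is in each case an alkyne with a methyl group on C7 and a furan ring on C3. The right-hand side holds a single molecule, with a five-membered ring that runs C1, C3, C7, O9, N4 and back to C1.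

Two bonds form in each reaction: C1-C3 and O9-C7. No link between two atoms is gone outright; what goes is multiple bonding. C1-N4 drops to a single bond, and C3-C7, a triple bond on the left-hand side, is a double bond on the right-hand side. The plus charge on N4 and the minus charge on O9 are absent from the product as drawn.

The one group changed is the furyl ring. On both sides it stands directly on C3, an atom whose bonds change: an alkyne carbon on the left-hand side, a carbon of the ring double bond on the right-hand side. In the 2-furyl member, the furan carbon attached to C3 is bonded to the furan oxygen. In the 3-furyl member, another furan carbon stands between that carbon and the furan oxygen.

For both members the reaction energy is taken between the separate, relaxed molecules of the two sides, right-hand side less left-hand side; the level B3LYP-D3(BJ)/def2-SVP and electronic energy are common to the four reaction energies; the four numbers rest on the structures optimised in the gas phase; two reaction energies within 1.0 kcal/mol of each other are too close to call; otherwise the more negative one is named as the lower. Taken in the gas phase, the reaction energy is -54.0 kcal/mol in the 3-furyl member's case and -57.2 kcal/mol in the 2-furyl member's; the 2-furyl member's reaction energy is the lower of the two, by 3.2 kcal/mol. The 3-furyl member has a reaction energy of -49.8 kcal/mol in a conductor-like polarizable continuum model of acetonitrile, the 2-furyl member one of -52.1 kcal/mol: the 2-furyl member is lower in reaction energy by 2.3 kcal/mol. The difference, the 2-furyl member's reaction energy less the 3-furyl member's, is itself a reaction energy: that of a formal exchange, the 2-furyl member's reaction run forwards and the 3-furyl member's run backwards. On going from the gas phase to the conductor-like model of acetonitrile the reaction energy of the 3-furyl member shifts by +4.2 kcal/mol, the one of the 2-furyl member by +5.1 kcal/mol; that takes the difference from -3.2 kcal/mol to -2.3 kcal/mol: a change of 0.9 kcal/mol. Within the class (482 counted pairs from 461 reactions), 0.4 kcal/mol is the median size of a difference's change, 5.3 kcal/mol that of a reaction energy's shift; in eight pairs out of ten the change is 0.9 kcal/mol or less; a lower member can be named in the gas phase in 315 pairs: in the conductor-like model of acetonitrile the same member is lower in 285, the other in none, and the call is too close in 30; this pair is one of the pairs counted for the class. If a further pair from the class is to be judged, the difference in the conductor-like model of acetonitrile can be put equal to the one in the gas phase, a rule that is off by 0.9 kcal/mol or less eight times out of ten; the ranking is kept in 285 of 315 ranked pairs; a difference changes by 0.4 kcal/mol in the median, a reaction energy on its own shifts by 5.3 kcal/mol: at least twice as much; what is measured is the change of medium, not the error of the continuum model. This pair: a change of 0.9 kcal/mol in the difference, within the 0.9 kcal/mol that covers eight pairs in ten; and the 2-furyl member keeps the lower reaction energy from the gas phase to the conductor-like model of acetonitrile.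

How often such an estimate holds was counted on some computed cases of the class; for further cases it may hold less often.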